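How high is the barrier of the step drawn below, and how far does that number differ from level to level?

The step is `Br/[CH:3]=[CH:6]/[CH:5]=[CH2:9].CO/[CH:4]=[CH:8]/C#N>>CO[C@H:4]1[C@H:3](Br)[CH:6]=[CH:5][CH2:9][C@@H:8]1C#N`. In the bromine-bearing molecule, bromine sits on C3, at one end of the chain of four carbons, and the other end, C9, is a methylene end with no substituent. In the second molecule, a methoxy group sits on C4 and a cyano group on C8, so each carbon of its carbon-carbon double bond carries one group. Two bonds form: C3-C4 joins the bromine-bearing carbon to the methoxy-bearing carbon, and C9-C8 joins the methylene end to the cyano-bearing carbon. C6-C3, C9-C5 and C8-C4 each drop to a single bond, and C5-C6 rises to a double bond. The product as drawn holds a ring of six carbons, with bromine, methoxy and cyano on three neighbouring ring positions in the sequence C3, C4, C8.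

As drawn, from left to right, this step is a Diels-Alder reaction.

The saddle point and the minima on both sides were optimised at B3LYP-D3(BJ)/def2-SVP in gas phase, and each other level here is a single point on those structures. At the saddle point the reacting atoms form a ring of six atoms, and its shape is endo, with the cyano group as the reference.

Two questions are open. What does each other level do to the barrier, and how high is the barrier at each level? And what is the reaction energy at each level?

A convention is needed here: unless something else is named, an energy here is an electronic energy at B3LYP-D3(BJ)/def2-SVP in the gas phase and a barrier is counted from the separated molecules.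

The shifts come ahead of the barriers. Begin with one functional and a change of basis set: set against B3LYP-D3(BJ)/def2-SVP, B3LYP-D3(BJ)/def2-TZVP//B3LYP-D3(BJ)/def2-SVP raises the barrier, counted from the separated molecules, by 3.6 kcal/mol; both barriers are in electronic energy in the gas phase. Next comes a second functional: set against B3LYP-D3(BJ)/def2-SVP, M06-2X/6-31G(d)//B3LYP-D3(BJ)/def2-SVP raises the barrier, counted from the separated molecules, by 2.6 kcal/mol; both barriers are in electronic energy in the gas phase. With that same functional at its other basis set, set against B3LYP-D3(BJ)/def2-SVP, M06-2X/def2-TZVP//B3LYP-D3(BJ)/def2-SVP raises the barrier, counted from the separated molecules, by 5.7 kcal/mol; both barriers are in electronic energy in the gas phase. The remaining two levels share a basis set. For one of them, set against B3LYP-D3(BJ)/def2-SVP, ωB97M-V/def2-TZVP//B3LYP-D3(BJ)/def2-SVP raises the barrier, counted from the separated molecules, by 6.2 kcal/mol; both barriers are in electronic energy in the gas phase. And for the other, set against B3LYP-D3(BJ)/def2-SVP, ωB97X-D/def2-TZVP//B3LYP-D3(BJ)/def2-SVP raises the barrier, counted from the separated molecules, by 8.0 kcal/mol; both barriers are in electronic energy in the gas phase.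

The barriers themselves now follow in the same order of levels, headed by the level of the structures. Keeping the structures of the saddle point and of the minima on both sides as B3LYP-D3(BJ)/def2-SVP gave them, the barrier in electronic energy above the separated molecules in the gas phase is 18.2 kcal/mol at B3LYP-D3(BJ)/def2-SVP, 21.8 kcal/mol at B3LYP-D3(BJ)/def2-TZVP, 20.8 kcal/mol at M06-2X/6-31G(d), 23.9 kcal/mol at M06-2X/def2-TZVP, 24.4 kcal/mol at ωB97M-V/def2-TZVP and 26.2 kcal/mol at ωB97X-D/def2-TZVP.

Now the step as a whole, from the two starting molecules to the ring. The calculation begins with a reaction energy of -38.7 kcal/mol at B3LYP-D3(BJ)/def2-SVP in the gas phase, in electronic energy, between the separate, relaxed molecules of the two sides. Beside it stands a reaction energy of -32.3 kcal/mol at B3LYP-D3(BJ)/def2-TZVP//B3LYP-D3(BJ)/def2-SVP in the gas phase, in electronic energy, between the separate, relaxed molecules of the two sides. The second functional brings a reaction energy of -45.2 kcal/mol at M06-2X/6-31G(d)//B3LYP-D3(BJ)/def2-SVP in the gas phase, in electronic energy, between the separate, relaxed molecules of the two sides. At its other basis set there is a reaction energy of -39.0 kcal/mol at M06-2X/def2-TZVP//B3LYP-D3(BJ)/def2-SVP in the gas phase, in electronic energy, between the separate, relaxed molecules of the two sides. The remaining two levels have a reaction energy of -41.8 kcal/mol at ωB97M-V/def2-TZVP//B3LYP-D3(BJ)/def2-SVP in the gas phase, in electronic energy, between the separate, relaxed molecules of the two sides and a reaction energy of -39.1 kcal/mol at ωB97X-D/def2-TZVP//B3LYP-D3(BJ)/def2-SVP in the gas phase, in electronic energy, between the separate, relaxed molecules of the two sides.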